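Start with the groups at the reacting atoms, read straight off the drawing: `C[c:1]1[n:8][n:5][cH:11][n:6][n:3]1.O=[N+]([O-])[CH:7]=[CH2:9]>>C[C@:1]12[N:8]=[N:5][C@H:11]([N:6]=[N:3]1)[CH2:9][C@@H:7]2[N+](=O)[O-]`. As drawn, from left to right, this step is a Diels-Alder reaction of an azine with an alkene. The azine, `C[c:1]1[n:8][n:5][cH:11][n:6][n:3]1`, is a six-membered ring of four nitrogens and two carbons. The two carbons, C1 and C11, stand across the ring from each other. C1 carries a methyl group and C11 carries a hydrogen. Each has two ring nitrogens as neighbours: N3 and N8 on C1, N5 and N6 on C11. The nitrogens are joined in two pairs, N8 to N5 along one side of the ring and N3 to N6 along the other. The alkene, `O=[N+]([O-])[CH:7]=[CH2:9]`, is nitroethylene. C7 carries the nitro group and one hydrogen, and C9 is a methylene end with two hydrogens. The nitro group is drawn with a positive nitrogen and a negative oxygen, and its atoms take no part in the bond changes. Two new bonds link the molecules: C1-C7 forms between the methyl-bearing ring carbon and the nitro-bearing alkene carbon, and C11-C9 forms between the other ring carbon and the methylene end. C7-C9 drops to a single bond. At C1, C1-N3 drops to a single bond and C1-N8 drops to a single bond. At C11, N6-C11 drops to a single bond and N5-C11 drops to a single bond. N3-N6 rises to a double bond and N8-N5 rises to a double bond. No bond breaks in this step, and all four nitrogens stay in the molecule. The product, `C[C@:1]12[N:8]=[N:5][C@H:11]([N:6]=[N:3]1)[CH2:9][C@@H:7]2[N+](=O)[O-]`, is a bicycle: C1 and C11 are now bridgeheads, linked by three two-atom bridges, two of them nitrogen-nitrogen double bonds and the third the C7-C9 link that bears the nitro group. Electronic energies in the gas phase, barriers from the separated molecules; both levels on geometries from B3LYP-D3(BJ)/def2-SVP. +0.6 kcal/mol: by so much this step's barrier moves from M06-2X/def2-TZVP, 14.7 kcal/mol, to ωB97M-V/def2-TZVP, 15.3 kcal/mol. Among the 221 steps of its class computed alike the median move is +0.3 kcal/mol; between -0.1 kcal/mol and +0.6 kcal/mol lie eight of ten: this step lies at the upper edge of that span. A small median move, +0.3 kcal/mol: on a next step of this class computed alike allow for 0.4 kcal/mol around the barrier at M06-2X/def2-TZVP with the median added: so near the sum came to the barrier at ωB97M-V/def2-TZVP in eight of ten or more of these steps. On this step itself 14.7 kcal/mol with the median added gives 15.0 kcal/mol, 0.3 kcal/mol from the 15.3 kcal/mol at ωB97M-V/def2-TZVP: within that allowance.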